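`C[N+:8](=[CH2:7])[N-:5]C(=O)C(F)(F)F.Fc1ccccc1[C:1]#[CH:6]>>C[N:8]1[CH2:7][C:1](c2ccccc2F)=[CH:6][N:5]1C(=O)C(F)(F)F`

`COC(=O)[N-:5][N+:8](C)=[CH2:7].Fc1ccccc1[C:1]#[CH:6]>>COC(=O)[N:5]1[N:8](C)[CH2:7][C:1](c2ccccc2F)=[CH:6]1`

The two reactions shown share their class: either one, taken from left to right as drawn, is a 1,3-dipolar cycloaddition of an azomethine imine to an alkyne.

Same in both reactions: the left-hand side pairs an azomethine imine with one and the same alkyne. In the imine, N8 carries a methyl group and the formal positive charge, is double-bonded to the methylene carbon C7 and singly bonded to N5, which carries the formal negative charge and an acyl group. In the alkyne, C1 bears an ortho-fluorophenyl ring and C6 bears its hydrogen. The right-hand side is one molecule in each case, with a five-membered ring and no formal charges. Its ring runs N8, C7, C1, C6, N5 and back to N8.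

New on the right, for both members: C7-C1 forms, and N5-C6 forms. C7-N8 drops to a single bond. C1-C6 is a triple bond on the left and a double bond on the right. No bond is gone between any two atoms.

Now the one changed group. In the trifluoromethyl member the carbonyl carbon on N5 bears a trifluoromethyl group; in the methoxy member that same carbonyl carbon bears a methoxy group. On the left-hand side this group sits on no atom whose bonds change and next to none: the carbonyl carbon stands between it and N5. On the right-hand side it has the same place, with N5 now a ring atom and the carbonyl outside the ring.

The same structures, those optimised at B3LYP-D3(BJ)/def2-SVP, are used at both levels; what is compared throughout is the electronic reaction energy in the gas phase; both reaction energies are defined alike: the difference between the separate, relaxed molecules of the two sides, with the left-hand side subtracted; a difference of 1.0 kcal/mol or less is too close to call; above that, the lower reaction energy is the more negative or less positive one.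

For the reaction energy at M06-2X/def2-TZVP the calculation returns -57.6 kcal/mol for the trifluoromethyl member and -62.1 kcal/mol for the methoxy member: the methoxy member is lower in reaction energy by 4.5 kcal/mol.

The trifluoromethyl member's reaction energy at ωB97M-V/def2-TZVP amounts to -60.1 kcal/mol, the methoxy member's to -64.8 kcal/mol; the two differ by 4.7 kcal/mol, with the methoxy member the lower.

The difference, the methoxy member's reaction energy less the trifluoromethyl member's, is what a formal exchange would cost or give: the methoxy member's reaction forwards together with the trifluoromethyl member's backwards.

As the level changes, the trifluoromethyl member's reaction energy shifts by -2.5 kcal/mol, the methoxy member's by -2.7 kcal/mol; that takes the difference from -4.5 kcal/mol to -4.7 kcal/mol: a change of 0.2 kcal/mol.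

The count for this class covers 263 pairs built from 257 reactions: a reaction energy shifts by 3.2 kcal/mol in the median, a difference by 0.3 kcal/mol (sizes only); eight in ten differences change by 0.6 kcal/mol at most; 212 pairs can be ranked at M06-2X/def2-TZVP, and at ωB97M-V/def2-TZVP the ranking is unchanged in 202, reversed in none and lost, as too close, in 10; the pairs counted for the class include this pair.

Given a further pair from this class, estimate the difference at ωB97M-V/def2-TZVP by the one at M06-2X/def2-TZVP; eight times out of ten the two lie within 0.6 kcal/mol; the lower member stays the lower in 202 of 212 pairs that can be ranked; a difference changes by 0.3 kcal/mol in the median, a reaction energy on its own shifts by 3.2 kcal/mol: at least twice as much; the accuracy of either level is not what these counts test.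

Carried over unchanged, this pair's difference would be off by 0.2 kcal/mol, within the 0.6 kcal/mol allowed; the methoxy member stays the lower member, at M06-2X/def2-TZVP and at ωB97M-V/def2-TZVP.

How often such an estimate holds was counted on some computed cases of the class; for further cases it may hold less often.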